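Bonds to make and break in `C1C[N+:9]([O-:8])=[CH:4]C1.CO/[CH:7]=[CH:2]/C>>CO[C@H:7]1[O:8][N:9]2CCC[C@@H:4]2[C@@H:2]1C`: C4-C2 forms, O8-C7 forms, and none breaks outright. As drawn, from left to right, this step is a 1,3-dipolar cycloaddition of a nitrone to an alkene. The nitrone `[O-:8][N+:9]1=[CH:4]CCC1` is a five-membered ring of N9, C4 and three methylene carbons. N9 carries the formal plus charge, a double bond to C4 and the ring-external O8, which carries the formal minus charge. C4 bears one hydrogen. The alkene `C/[CH:2]=[CH:7]/OC` is an open chain with a trans double bond as drawn: C7 bears a methoxy group and one hydrogen, and C2 bears a methyl group and one hydrogen. On the way to `CO[C@H:7]1[O:8][N:9]2CCC[C@@H:4]2[C@@H:2]1C`, C4-N9 drops to a single bond and C2-C7 drops to a single bond. The product carries no formal charges. It is bicyclic: a new five-membered ring of C7, O8, N9, C4 and C2 shares the C4-N9 edge with the original ring. C7 now holds two oxygens, O8 and the methoxy oxygen. C7, C2 and C4 are stereocentres as drawn. The transition state is endo, with methyl as the reference group, and its reacting atoms form a ring of five.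

No structure was relaxed in a solvent model: each such model acts on the gas-phase geometries as they are; a barrier is counted from the separated molecules; every barrier here is an electronic energy at B3LYP-D3(BJ)/def2-SVP. This step's barrier stands at 11.5 kcal/mol in a conductor-like polarizable continuum model of acetonitrile and at 11.6 kcal/mol in the SMD (solvation model based on density) continuum model of acetonitrile, a shift of +0.1 kcal/mol with the change of model. Across the 513 steps counted in this class, the shift of the barrier has -0.6 kcal/mol as its median and -1.0 kcal/mol to -0.1 kcal/mol as the span of eight in ten; this step belongs to those counted and lies above that span. As for a further step of this class, the estimate of the barrier in the SMD model of acetonitrile is the value in the conductor-like model of acetonitrile less 0.6 kcal/mol; that estimate has a margin of 0.5 kcal/mol, the span's greatest distance from the median; what the margin covers is the shift's spread among the counted steps, not a model's error; with 0.5 kcal/mol of margin on 0.6 kcal/mol, eight cases of ten share the sign of the shift, while its size runs from -1.0 kcal/mol to -0.1 kcal/mol. Taking this step as the case, 11.5 kcal/mol less 0.6 kcal/mol is 10.9 kcal/mol; the calculation in the SMD model of acetonitrile gives 11.6 kcal/mol; the two lie 0.7 kcal/mol apart, outside the margin; with nothing taken off the gap would be 0.1 kcal/mol: on this step the rule does worse than leaving the barrier as it is.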